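Two bonds to make in `C[C:4](=[O:5])[CH:1]=[C:8]=[O:9].FC(F)(F)[C:6]#[C:3]C(F)(F)F>>C[c:4]1[o:5][c:6](C(F)(F)F)[c:3](C(F)(F)F)[c:8](=[O:9])[cH:1]1`: O5-C6 and C8-C3. The step drawn here, read from left to right, is a [4+2] cycloaddition of an alpha-oxoketene with an alkyne to a 4H-pyran-4-one.

Note to self, going through the left side atom by atom. The alpha-oxoketene is a short chain: a methyl group on C4, the ketone oxygen O5 double-bonded to C4, then C1, which carries one hydrogen, then C8, which is double-bonded to both C1 and O9. The alkyne has its triple bond between C6 and C3. Each of those two carbons carries a trifluoromethyl group: the same group on both ends, and hydrogen on neither.

Now the changes. O5 is the ketone oxygen and C6 is one alkyne carbon, and O5-C6 forms between them. C8 is the ketene carbon and C3 is the other alkyne carbon, and C8-C3 forms between those. No bond breaks in this step as drawn; everything else is a change of bond order. Drawing the product with localised bonds: C4-C1 rises to a double bond. O5-C4 drops to a single bond. C1-C8 drops to a single bond. C6-C3 drops to a double bond. O9 stays on C8 as the carbonyl oxygen.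

Counting the atoms of the product's ring: four come from the alpha-oxoketene (O5, C4, C1, C8) and two from the alkyne (C6, C3). That makes a six-membered ring with one oxygen in it. Going round it: O5, C6, C3, C8, C1, C4, and back to O5. The two trifluoromethyl groups land on neighbouring ring carbons, and the methyl group is on the ring carbon at the other side of O5.

What the reacting atoms bear, for later use: C6 and C3 each bear a trifluoromethyl group. O5 has only C4 as its neighbour in the alpha-oxoketene. C8 has C1 and O9 as its neighbours. One atom further out, the methyl group stands on C4, next to O5, and the hydrogen stands on C1, next to C8.

How far a bond has come means the share that it has made of its change in Wiberg bond order between the path's two ends; energies are electronic, at B3LYP-D3(BJ)/def2-SVP, in the gas phase, counted from the complex of the two partners. 18.8 kcal/mol up to the saddle point, -57.1 kcal/mol from end to end of the path. The saddle point in numbers: O5-C6 2.00 Å (bond order 0.28) and C8-C3 2.33 Å (bond order 0.19). At the saddle point the two forming bonds have come 22% of their way on the mean; its class, 244 steps computed alike, has a median of 24%, with eight of ten from 15% to 27%: this step lies inside that span. These steps split at their median reaction energy, -58.4 kcal/mol: the more downhill half has its saddle points at a median of 23%, the other half at 25%: in this class the bonds have come less far at the saddle points of the more downhill steps; this step is of the less downhill half. Three classes, computed alike and ordered by their median reaction energies, each with that median and, behind it, the median of how far the bonds have come at its saddle points: this step's own class, 244 steps: -58.4 kcal/mol, 24%; 103 steps of the kind a Wolff rearrangement: -23.2 kcal/mol, 40%; 624 steps of the kind a [1,5]-sigmatropic hydrogen shift: -1.7 kcal/mol, 49%. In 0 of every 100 steps of this step's class the bond that stands in O5-C6's place is further along at the saddle point than the one in C8-C3's, in 67 the other way round; in 33 the two are level or no call can be made; for this step no call can be made. Within 9 points of the median of this step's class: there lie eight of ten or more of its steps, and so much a next step of the class has to allow for; less far the more downhill that next step is. At the more reliable ωB97M-V/def2-TZVP the median reaction energy for the Wolff rearrangement would be about -33 kcal/mol in place of -23.2 kcal/mol.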